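Bonds to make and break, by atom label, in `C[c:9]1nc[cH:7][n:8][n:1]1.c1cncc([C:3]#[CH:2])c1>>C[c:9]1nc[cH:7][cH:2][c:3]1-c1cccnc1.[N:8]#[N:1]`: C9-C3 and C7-C2 form, C9-N1 and N8-C7 break.

The step drawn here, read from left to right, is a Diels-Alder reaction of a triazine or pyridazine with an alkyne in which dinitrogen leaves in the same kinetic step. From the saddle point the path followed at this level leads down to the aromatic ring and dinitrogen and passes the bicyclic adduct's geometry without stopping at a minimum.

Left side, molecule one: `C[c:9]1nc[cH:7][n:8][n:1]1`, a six-membered ring with three nitrogens. N1 and N8 are ring neighbours. C9 and C7 stand opposite each other in this ring, with N1 and N8 on one side and two unlabelled ring atoms, a nitrogen and a carbon, on the other. C9 lies between N1 and the unlabelled nitrogen and carries a methyl group. C7 lies between N8 and the unlabelled carbon and carries one hydrogen.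

Molecule two: `[CH:2]#[C:3]c1cccnc1`, a pyridine ring with an alkyne on it. The ring carbon that bears the alkyne is separated from the ring nitrogen by one ring carbon. C3 is the alkyne carbon bonded to that pyridine ring, and C2 is the terminal alkyne carbon, with one hydrogen.

Right side: `C[c:9]1nc[cH:7][cH:2][c:3]1-c1cccnc1` has a new pyridine ring whose six members are C9, the unlabelled nitrogen, the unlabelled carbon, C7, C2 and C3. Through C3 this ring is joined to the pyridine ring of the alkyne partner by a carbon-carbon single bond, and the product holds two pyridine rings. The C3-C2 triple bond of the alkyne is a ring bond there. N1 and N8 are the two atoms of `N#N`, dinitrogen, joined by a triple bond.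

All energies are electronic energies in the gas phase; by reaction energy is meant the difference between the separate, relaxed molecules of the two sides; the two levels differ in how the energy is computed, not in the structures: the geometries are those of B3LYP-D3(BJ)/def2-SVP. For this step the calculation gives a reaction energy of -90.3 kcal/mol at B3LYP/def2-SVP and of -95.1 kcal/mol at B3LYP-D3(BJ)/def2-SVP; the shift is -4.8 kcal/mol. For this class (156 counted steps), the shift has a median of -3.9 kcal/mol, eight of ten from -5.6 kcal/mol to -2.8 kcal/mol; this step is among those counted and lies inside that span. As to a further step of the class, take 3.9 kcal/mol off the value at B3LYP/def2-SVP, and the result estimates that step's reaction energy at B3LYP-D3(BJ)/def2-SVP, give or take 1.7 kcal/mol, that span's farthest reach from its median; the margin is on the shift between the two levels alone, not on how accurate either level is. For this step the rule yields -90.3 kcal/mol less 3.9 kcal/mol, that is -94.2 kcal/mol, where B3LYP-D3(BJ)/def2-SVP gives -95.1 kcal/mol; the two values lie 0.9 kcal/mol apart, inside the margin.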